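Look at the two reactants as drawn, `C=[C:3](C)[CH:6]=O` and `[CH3:2][CH2:8][OH:9]`. In the first, C3 is an alkene carbon that carries a methyl group, a terminal methylene group and the formyl carbon C6. In the second, C8 bears the hydroxyl oxygen O9, and its neighbour C2 is a methyl carbon, one of whose hydrogens is H2. The products are `[CH2:2]=[CH2:8]`, `C=[CH:3]C` and `O=[CH:6][OH:9]`.

Which bonds have to change? H2-C3 forms and O9-C6 forms. C2-H2 breaks, C8-O9 breaks and C3-C6 breaks. C8-C2 rises to a double bond. The reacting atoms C2, H2, C3, C6, O9 and C8 form a ring of six atoms at the transition state.

What would you expect with the structures alone in front of you? A forecaster who saw no number of the calculation reasoned that three sigma bonds have to break and that two of them are strong and unactivated. It reasoned that nothing helps the hydroxyl group to leave, and that C3 should be a poor place to receive a hydrogen. The forecaster expected a very high barrier for those reasons. The forecaster pictured O9 attacking the carbonyl carbon C6, which it thought would weaken C3-C6. The hydrogen transfer should, in the forecaster's view, be a response to the charge that builds up. The forecaster therefore expected C3-C6 to be strongly stretched at the saddle point, and it expected C2-H2 to be only moderately stretched. It concluded that C3-C6 would be further along than C2-H2.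

The saddle point and the energies are the RGD1 data set's: electronic energies at B3LYP-D3/TZVP in the gas phase, each side as the set optimised it, each molecule on its own. The set assigned the saddle point to this reaction with a trained classifier and reports no path followed from it at a DFT level. Bond orders (Wiberg, IAO basis) and IAO charges are ours, at B3LYP-D3(BJ)/def2-SVP on the set's geometries.

How long are the five bonds at the saddle point? The optimised structure has 1.52 Å for H2-C3 and 1.50 Å for O9-C6 and 1.26 Å for C2-H2 and 2.24 Å for C8-O9 and 1.73 Å for C3-C6 at the transition state. On the carbon-hydrogen length: the forecast of 1.25 Å for C2-H2 is 0.01 Å shorter than the calculated value and counts as a hit. The forecast of 2.00 Å for C3-C6 is 0.27 Å longer than the calculated value.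

How far has each bond come? Take the two bonds to oxygen: O9-C6 stands at 70% of its change in bond order, and C8-O9 stands at 78% of its change in bond order. Around C3 you find that C3-C6 stands at 33% of its change in bond order, and H2-C3 stands at 30% of its change in bond order. At the transition state, C3-C6 and H2-C3 are about equally far along. For the donor bond of the hydrogen, C2-H2 stands at 44% of its change in bond order at the transition state. At the transition state, C8-O9 is further along than C3-C6, and O9-C6 is further along than C2-H2 at the transition state. Now the comparison that was committed to. The blind forecast that C3-C6 would be further along than C2-H2 at the transition state has the numbers leaning against it: they put C2-H2 ahead, though not by enough on every measure for a firm call. Where does the saddle point stand between the two sides? On average the several forming and breaking bonds stand at 51% of their change in bond order at the transition state, and this is a central transition state.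

How high is the climb? The calculation finds a 91.7 kcal/mol barrier above the separate reactants. As for that height, the blind forecast of 90.0 kcal/mol for the barrier lies 1.7 kcal/mol under the calculated value and counts as a hit. Setting the two sides against each other gives a reaction energy of 13.9 kcal/mol. For the way back you have a 77.8 kcal/mol reverse barrier above the separate products. A second calculation, at the more reliable ωB97M-V/def2-TZVP//B3LYP-D3(BJ)/def2-SVP and with each molecule at its lowest located minimum, gives this step a forward barrier of 99.9 kcal/mol.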